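Student: How high is the barrier of this step, and how far does the number differ from one level of theory to another?

Tutor: Let us begin with the drawing: `C[N+:4](=[CH2:5])[C-:8](C(F)(F)F)[C:6](C1CC1)=[O:1]>>C[N:4]1[CH2:5][O:1][C:6](C2CC2)=[C:8]1C(F)(F)F`. On the left, N4 carries the formal plus charge, a methyl group and a double bond to the methylene end C5. C8, with the formal minus charge, stands on N4 and bears the trifluoromethyl group. Next to C8 sits the carbonyl carbon C6, which holds the cyclopropyl ring and the oxygen O1. The step drawn here, read from left to right, is a ring closure of an acyl azomethine ylide to a 4-oxazoline.

Now read the bonds. One bond forms, C5-O1, and it closes a ring of five atoms: N4, C5, O1, C6 and C8. N4-C5 drops to a single bond, C6-O1 drops to a single bond, and C8-C6 rises to a double bond. In the product both formal charges are gone.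

The saddle point and the minima on both sides were optimised at B3LYP-D3(BJ)/def2-SVP, and each other level here is a single point on those geometries. That leaves three open questions. How high is the barrier at the level of the geometry itself? What does each single point give? How large is each shift?

The setting, unless another is named: electronic energy, B3LYP-D3(BJ)/def2-SVP, the gas phase, with a barrier measured from the reactant at its lowest located minimum. The starting figure is a 4.0 kcal/mol barrier in electronic energy above the reactant at its lowest located minimum at B3LYP-D3(BJ)/def2-SVP in the gas phase. The first single point yields a 3.0 kcal/mol barrier in electronic energy above the reactant at its lowest located minimum at B3LYP-D3(BJ)/def2-TZVP//B3LYP-D3(BJ)/def2-SVP in the gas phase. Next comes a 1.7 kcal/mol barrier in electronic energy above the reactant at its lowest located minimum at PBE0-D3(BJ)/def2-TZVP//B3LYP-D3(BJ)/def2-SVP in the gas phase. A third single point returns a 2.9 kcal/mol barrier in electronic energy above the reactant at its lowest located minimum at ωB97X-D/def2-SVP//B3LYP-D3(BJ)/def2-SVP in the gas phase. The fourth closes the series with a 2.0 kcal/mol barrier in electronic energy above the reactant at its lowest located minimum at ωB97X-D/6-311+G(d,p)//B3LYP-D3(BJ)/def2-SVP in the gas phase.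

Now the reaction energies, in the same order of levels. The series opens with a reaction energy of -10.1 kcal/mol in electronic energy between the reactant and the product, each at its lowest located minimum at B3LYP-D3(BJ)/def2-SVP in the gas phase. Then comes a reaction energy of -10.0 kcal/mol in electronic energy between the reactant and the product, each at its lowest located minimum at B3LYP-D3(BJ)/def2-TZVP//B3LYP-D3(BJ)/def2-SVP in the gas phase. The next entry is a reaction energy of -15.5 kcal/mol in electronic energy between the reactant and the product, each at its lowest located minimum at PBE0-D3(BJ)/def2-TZVP//B3LYP-D3(BJ)/def2-SVP in the gas phase. After it stands a reaction energy of -15.5 kcal/mol in electronic energy between the reactant and the product, each at its lowest located minimum at ωB97X-D/def2-SVP//B3LYP-D3(BJ)/def2-SVP in the gas phase. The series closes with a reaction energy of -15.0 kcal/mol in electronic energy between the reactant and the product, each at its lowest located minimum at ωB97X-D/6-311+G(d,p)//B3LYP-D3(BJ)/def2-SVP in the gas phase.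

What remains is the shift in the barrier against the level of the geometry, for three of the single points, one by one. Set against B3LYP-D3(BJ)/def2-SVP, PBE0-D3(BJ)/def2-TZVP//B3LYP-D3(BJ)/def2-SVP lowers the barrier, counted from the reactant at its lowest located minimum, by 2.3 kcal/mol; both barriers are in electronic energy in the gas phase. Next, set against B3LYP-D3(BJ)/def2-SVP, ωB97X-D/def2-SVP//B3LYP-D3(BJ)/def2-SVP lowers the barrier, counted from the reactant at its lowest located minimum, by 1.1 kcal/mol; both barriers are in electronic energy in the gas phase. Finally, set against B3LYP-D3(BJ)/def2-SVP, ωB97X-D/6-311+G(d,p)//B3LYP-D3(BJ)/def2-SVP lowers the barrier, counted from the reactant at its lowest located minimum, by 2.0 kcal/mol; both barriers are in electronic energy in the gas phase.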